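`[O-][N+](c1cc(/[CH:3]=[CH:7]/[C:4]([N:5]([CH2:8]C)[c:1]2cccc[cH:6]2)=[O:2])ccc1)=O`

I start at the nitro group on the far benzene ring. From there I step along the alkene, C3 then C7, to the carbonyl carbon C4, which holds O2. Next comes N5, carrying an ethyl group through C8 and a phenyl ring through C1. That brings me to C4-N5, the moving part. What happens here is a turn about the bond from carbon to nitrogen in an N-aryl amide. I want the forecast first, then the numbers. Both geometries and energies were taken from OrbMol v2 (a neural network potential).

The forecaster had the drawing, the kind of step and a note on the starting form, and no number. It reasoned that turning about C4-N5 broke the overlap of the nitrogen lone pair with the carbonyl, so the bond ought to stretch at the saddle point while N5 puckered. It judged that donation already weakened, because N5 also fed the ring at C1, even with that ring turned well out of the amide plane, and because the alkenyl group on C4 made the carbonyl a poorer acceptor, helped a little, it mistakenly thought, by the remote nitro group, which withdraws electrons and if anything makes the carbonyl a better acceptor. In the forecaster's view these factors, together with a gas phase that offered nothing to stabilise the polar planar form and some crowding between ring and alkenyl group at the start, put the barrier below that of a simple dialkyl amide. It placed the ethyl carbon C8 beside O2 in the starting form and the ring opposite the oxygen, facing C7, the usual habit of tertiary anilides, for the oxygen avoided the ring's pi cloud and the ring stacked face-on beside the acyl group. In the end form the ring sat next to O2 and the ethyl group crowded C7, so it judged that form less stable than the start.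

Now I read the calculation. Barriers count from the starting minimum, as gas-phase electronic energy. I get a saddle point 12.0 kcal/mol above the start. A single starting conformer stands behind the barrier. The step ends 5.3 kcal/mol above its start, leaving a barrier of 6.7 kcal/mol for the way back.

I follow the atoms around the axis first. At the outset C8 stands on the side of O2, and at the finish C1 does. At the top both groups on N5 lean toward O2, one on each face of the carbonyl plane. At the outset the dihedral angle O2-C4-N5-C8 is about 0°, at the top 77°, at the finish about 160°. The torsion O2-C4-N5-C1 is about -160° at the outset, -73° at the top and about -5° at the finish. C4-N5 moves from 1.37 Å through 1.44 Å at the top to 1.38 Å. At the outset the angle sum at N5 is 357°, at the top about 350°, at the finish 358°.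

Then I look at the neighbours. C4-C7 goes from 1.49 Å through 1.48 Å at the top to 1.50 Å. A turn about C4-C7 comes with the motion: the twist about C4-C7 (zero when flat) moves from about 40° through about 10° at the top to about 60°. A turn about N5-C1 comes with the motion: the tilt about N5-C1, counted from flat, reads about 20° at the top, against about 70° at the outset and about 35° at the finish.

OrbMol v2 stands in for ωB97M-V/def2-TZVPD. Now I hold the forecast against these numbers. On the barrier the forecaster named 14.5 kcal/mol, which is 2.5 kcal/mol too high. The guess for end minus start, 2.5 kcal/mol, turned out 2.8 kcal/mol too low. The guess of 1.44 Å for the axis at the saddle point met the computed value. I add one last note on the motion. Just one of the two paths over the top was computed.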